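Student: When this aryl azide meets methylcyclopropene, what happens to the bonds along the way, and where does the top of the hill lie?

Let us begin with what the drawings show. The azide is `N#Cc1ccc([N:4]=[N+:7]=[N-:5])cc1`. Its three nitrogens form a chain: N4 is the one attached to the benzene ring, N7 is the middle one and carries the formal positive charge, and N5 is the free end with the formal negative charge. On the opposite side of the benzene ring from N4 sits a cyano group. The other partner is `C[C:1]1=[CH:6]C1`, a ring of three carbons. C1 and C6 are joined by the double bond; C1 bears a methyl group, C6 bears a hydrogen, and a methylene carbon closes the small ring.

The product is `C[C@:1]12C[C@H:6]1[N:5]=[N:7][N:4]2c1ccc(C#N)cc1`. Comparing the two sides tells us what must change. N4-C1 forms, and N5-C6 forms. C1-C6 drops to a single bond. The nitrogen chain is redrawn as well, with N4-N7 dropping to a single bond, and the formal charges are gone. The ring of three carbons is still there in the product, now sharing an edge with a new ring that holds all three nitrogens. The aryl nitrogen ends up on the carbon that carries the methyl group, and the free nitrogen end on the carbon with the hydrogen. At the transition state the reacting atoms N4, N7, N5, C6 and C1 form a ring of five atoms.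

That leaves several questions which the drawings cannot settle. How high is the barrier? Where along the path does the transition state lie? Do the bonds change in one sweep or in separate stages? How do the two new bonds stand at given points of the path?

Two conventions come before any value. For the energies, what follows is electronic energy at B3LYP-D3(BJ)/def2-SVP in the gas phase wherever nothing else is named, with each barrier counted from the complex of the two partners. For the bonds, the bond orders are of Wiberg's kind, in the IAO basis.

Now walk the path from the reactant end, watching the two gaps between nitrogen and carbon. On the climb, at 24% of the stretch of the path in which the bonds change the electronic energy at B3LYP-D3(BJ)/def2-SVP in the gas phase is 15.1 kcal/mol above the complex of the two partners, with N4-C1 at 2.40 Å (bond order 0.16), N5-C6 at 2.24 Å (0.23). As for the location of the top, the transition state lies at 29% of the stretch of the path in which the bonds change, and judged by how far the bond changes have come, the transition state is early. The climb itself comes out as a barrier of 15.4 kcal/mol in electronic energy above the complex of the two partners at B3LYP-D3(BJ)/def2-SVP in the gas phase. A second treatment of the same geometries gives a barrier of 19.9 kcal/mol in electronic energy above the complex of the two partners at ωB97M-V/def2-TZVP//B3LYP-D3(BJ)/def2-SVP in the gas phase.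

What about the manner of the change? In the calculation, along the path the bonds change in one stage. Each new bond has its own midpoint: N4-C1 reaches half of its change at 57% of the stretch of the path in which the bonds change, while N5-C6 reaches half of its change at 45% of that stretch.

Beyond the top, keep your eye on the same two distances and on the energy relative to the starting complex. Toward the product end, at 77% of the stretch of the path in which the bonds change the electronic energy at B3LYP-D3(BJ)/def2-SVP in the gas phase is 12.6 kcal/mol below the complex of the two partners, with N4-C1 at 1.91 Å (bond order 0.68), N5-C6 at 1.54 Å (0.94).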